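The question is how high the barrier of the step `C[C:1](=O)[N:7](C)/[CH:5]=[N:4]/C1CCC1>>C[C:1](=O)[N:4](C1CCC1)/[CH:5]=[N:7]/C` stands and what its transition state looks like.

The forecaster could see the two structures, the bonds that change, the level and the medium, and it could see no number from the calculation. The structures themselves show this much. In the reactant, the acetyl carbon C1 is bonded to N7, and N7 also carries a methyl group and is joined to C5. C5 bears one hydrogen and is double-bonded to N4, and N4 carries the cyclobutyl ring. In the product, the acetyl group stands on N4, and the double bond of the amidine lies between C5 and N7. C1-N4 forms and C1-N7 breaks in the same step, while N7-C5 rises to a double bond and C5-N4 drops to a single bond.

As drawn, from left to right, this step is a 1,3-shift of an acyl group between the two nitrogens of an amidine.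

The forecaster reasoned that the lone pair on N4 would attack the carbonyl carbon C1 as C1-N7 lengthened. It pictured a cyclic transition state holding C1, N7, C5 and N4, with C1 bridging both nitrogens at once. The acetyl group was thought to be a fair migrating group because the carbonyl oxygen could take up the negative charge arriving as N4 added. The forecaster argued that the bridged ring would be costly to reach, and that the amidine would give up part of its conjugation there. It concluded that the barrier should be raised by both of these costs.

The forecaster assumed that the methyl and cyclobutyl groups would act as similar simple alkyl groups on a nearly symmetric core. Reactant and product were expected to lie close in energy, so the transition state should lie roughly midway along the path. The forecaster expected the forming and breaking bonds to be nearly equal, and that both would be stretched beyond a normal amide bond. It also guessed that the forming bond would be a touch shorter than the breaking one.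

The calculation locates a transition state with a single imaginary frequency of 316i cm-1. Now the energies: energies are given in free energy (low modes after Grimme, 1 atm) at B3LYP-D3(BJ)/def2-SVP in the gas phase, unless something else is named, and a barrier is counted from the reactant at its lowest located minimum. The step as drawn carries a reaction energy in free energy (low modes after Grimme, 1 atm) between the separate, relaxed molecules of the two sides at B3LYP-D3(BJ)/def2-SVP in the gas phase that comes to 3.2 kcal/mol. To reach the transition state, the reactant has to cross a 38.7 kcal/mol barrier in free energy (low modes after Grimme, 1 atm) above the reactant at its lowest located minimum at B3LYP-D3(BJ)/def2-SVP in the gas phase. The blind forecast of 27.0 kcal/mol for the barrier in free energy (low modes after Grimme, 1 atm) above the reactant at its lowest located minimum at B3LYP-D3(BJ)/def2-SVP in the gas phase came out 11.7 kcal/mol too low.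

Next come the two bonds at the carbonyl carbon. For the forming bond, the product has C1-N4 measuring 1.41 Å at the product end of the path, and the transition state has C1-N4 measuring 1.77 Å at the transition state. The forecast of 1.97 Å for C1-N4 came out 0.20 Å too long. For the breaking bond, the reactant has C1-N7 measuring 1.41 Å at the reactant end of the path, and the transition state has C1-N7 measuring 1.72 Å at the transition state. The forecast of 1.99 Å for C1-N7 came out 0.27 Å too long. Side by side, C1-N7 at the transition state, 1.72 Å, is shorter than C1-N4, 1.77 Å.

What remains is the look of the transition state, and here bond orders are Wiberg bond orders in the IAO basis and charges are IAO charges. Three atoms of the cyclic array can be compared between the two points of the path. The reactant has N4 with a charge of -0.33 e at the reactant end of the path, and the transition state has N4 with a charge of -0.25 e at the transition state. At N7, the reactant has N7 with a charge of -0.16 e at the reactant end of the path, and the transition state has N7 with a charge of -0.22 e at the transition state. The carbonyl carbon appears as C1 with a charge of 0.43 e at the reactant end of the path, and then as C1 with a charge of 0.45 e at the transition state.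

The motion across the saddle point is shared between the two bonds: of the stretching of the two forming and breaking bonds in the imaginary mode, C1-N4 makes up 57%, and of the stretching of the two forming and breaking bonds in the imaginary mode, C1-N7 makes up 43%. The optimised structure has C1-N4 with a bond order of 0.54 at the transition state and C1-N7 with a bond order of 0.59. Within the amidine unit, it has N7-C5 with a bond order of 1.45 and C5-N4 with a bond order of 1.46. C1-N4 stands at 48% of its change in bond order, and C1-N7 stands at 46% of its change in bond order. On average the two forming and breaking bonds stand at 47% of their change in bond order. On the position of the saddle point along the path: the blind forecast that the transition state would be central holds: the transition state is central.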